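The ring of `C[C:10]1=[C:1](C2OCCO2)[C:6](=[O:7])[C:8](=[O:3])[O:9]1` is five-membered. C1 carries a dioxolane ring and C10 carries a methyl group, and these two carbons are joined by the double bond of the ring. O9 links C10 to C8. C8 bears the carbonyl oxygen O3, and its other ring neighbour, C6, bears the carbonyl oxygen O7. C6 closes the ring back to C1.

What does the step do to this ring? The reaction as drawn is `C[C:10]1=[C:1](C2OCCO2)[C:6](=[O:7])[C:8](=[O:3])[O:9]1>>C[C:10]([C:1](C1OCCO1)=[C:6]=[O:7])=[O:9].[C-:8]#[O+:3]`. The step drawn here, read from left to right, is a loss of carbon monoxide from a furan-2,3-dione to an alpha-oxoketene. Two bonds break, O9-C8 and C8-C6, so C8 leaves with O3 as carbon monoxide. In the drawn structures, C6-C1 rises to a double bond, O9-C10 rises to a double bond, C8-O3 rises to a triple bond, and C1-C10 drops to a single bond.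

From the structures one would expect C8-C6 to be weak, since two carbonyl carbons would share it. The forecaster reasoned that the ester-type bond O9-C8 would resist cleavage longer. It reasoned that O9-C8 would break only once ketene character at C6 had begun to develop. C8-C6 should therefore stretch well ahead of O9-C8. The forecaster pictured one smooth stage through one transition state. That transition state should be central. The forecaster reasoned that the weak bond between the carbonyl carbons would lower the barrier.

Now the calculation. What follows is electronic energy at B3LYP-D3(BJ)/def2-SVP in the gas phase wherever nothing else is named, with each barrier counted from the minimum at the reactant end of the path. By bond order is meant the Wiberg bond order in the IAO basis.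

Where does the transition state lie? The transition state lies at 47% of the stretch of the path in which the bonds change. Turn to O9-C8 and C8-C6 there. At 47% of the stretch of the path in which the bonds change the electronic energy at B3LYP-D3(BJ)/def2-SVP in the gas phase is 29.6 kcal/mol above the minimum at the reactant end of the path, with O9-C8 at 2.06 Å (bond order 0.25), C8-C6 at 2.09 Å (0.35). The blind forecast that the transition state would be central does not hold: judged by how far the bond changes have come, the transition state is late.

How high is the barrier? The calculation gives a barrier of 29.6 kcal/mol in electronic energy above the minimum at the reactant end of the path at B3LYP-D3(BJ)/def2-SVP in the gas phase. Beside it stands a barrier of 29.8 kcal/mol in electronic energy above the minimum at the reactant end of the path at ωB97M-V/def2-TZVP//B3LYP-D3(BJ)/def2-SVP in the gas phase. The blind forecast of 30.0 kcal/mol for the barrier in electronic energy above the minimum at the reactant end of the path at B3LYP-D3(BJ)/def2-SVP in the gas phase lies 0.4 kcal/mol over the calculated value and counts as a hit.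

Do O9-C8 and C8-C6 change together or one after the other? At the transition state, C8-C6 is less advanced than O9-C8. In the course of the path, O9-C8 is half changed at 26% of the stretch of the path in which the bonds change. Likewise, C8-C6 is half changed at 41% of that stretch. The blind forecast that C8-C6 would change before O9-C8 along the path has the numbers leaning against it: they put O9-C8 ahead, though not by enough on every measure for a firm call.

And the shape of the path? The forecast that the path would run in one stage holds: along the path the bonds change in one stage.

What remains of O9-C8 and C8-C6 at the close of the stretch? At 100% of the stretch of the path in which the bonds change the electronic energy at B3LYP-D3(BJ)/def2-SVP in the gas phase is 24.2 kcal/mol above the minimum at the reactant end of the path, with O9-C8 at 2.50 Å (bond order 0.07), C8-C6 at 2.73 Å (0.04). At 100% of that stretch the path is not yet at its end: the energy there lies 6.1 kcal/mol above the minimum at the product end of the path. The step carries a reaction energy of 18.1 kcal/mol in electronic energy between the minima at the two ends of the path at B3LYP-D3(BJ)/def2-SVP in the gas phase.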